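The question: in the step `C[C:7](=[C:2]=[NH:3])[C:9](=[O:1])[C:5]#N>>[H]/[N:3]=[C:2](\[C:5]#N)[C:7](C)=[C:9]=[O:1]`, which bonds change between the labelled atoms, and what barrier does the calculation give for it?

A methyl group sits on C7 and a cyano group on C9, attached through its carbon C5. C9 is a carbonyl carbon with O1 as its oxygen, and its third neighbour is C7. C7 is doubly bonded to C2, and C2 is doubly bonded to N3, which carries one hydrogen. C2 has no substituent beyond those two neighbours. The reactant is therefore an acyl cyanide whose acyl carbon is attached to a ketenimine unit, and the unlabelled cyano nitrogen stays triply bonded to C5 on both sides of the arrow. Its class: steps of two public data sets, computed anew, in which bonds between the same elements form, break and change their order in the same pattern.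

The step is a shift of the cyano group from C9 to C2, with C7 lying between those two atoms. One bond forms and one breaks. C5-C2 forms, a new bond between the cyano carbon and the central carbon of the ketenimine unit. C9-C5 breaks, which takes the cyano group off the carbonyl carbon. C9-C7 rises to a double bond, and C7-C2 drops to a single bond. The methyl group stays on C7 and the hydrogen stays on N3. At the saddle point, four of the six labelled atoms form a ring, and a bond that changes only in its computed order lies outside it. The product is a ketene: C9 now bears C7 and O1 as its two neighbours, and C7 keeps the methyl group. C2 is now an imine carbon that carries the cyano group.

Barriers from the minimum at the reactant end of the path, in electronic energy, in the gas phase, on geometries optimised at B3LYP-D3(BJ)/def2-SVP. At M06-2X/def2-TZVP this step's barrier is 42.7 kcal/mol, at ωB97M-V/def2-TZVP 41.7 kcal/mol: a move by -1.0 kcal/mol. The class's own record, 808 steps computed alike: a median move of +0.4 kcal/mol, eight of ten from -1.1 kcal/mol to +2.2 kcal/mol: this step lies inside that span. Between M06-2X/def2-TZVP and ωB97M-V/def2-TZVP the class's median move is small, +0.4 kcal/mol: on a next step of this class computed alike it is the allowance that counts: 1.8 kcal/mol around the barrier at M06-2X/def2-TZVP with the median added, as in eight of ten or more of these steps. On this step itself 42.7 kcal/mol with the median added gives 43.1 kcal/mol, 1.4 kcal/mol from the 41.7 kcal/mol at ωB97M-V/def2-TZVP: within that allowance; with nothing added the two barriers lie 1.0 kcal/mol apart; this step is itself among the 808 steps counted.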